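`FC(F)(F)[C:1]#[N+:2][O-:7].C[C:8](c1ccncc1)=[CH2:4]`

The ring to watch is the ring of the reacting atoms at the saddle point, five atoms in all (C1, N2, O7, C4 and C8), in this step: `FC(F)(F)[C:1]#[N+:2][O-:7].C[C:8](c1ccncc1)=[CH2:4]>>C[C@:8]1(c2ccncc2)[C:1](C(F)(F)F)=[N:2][O:7][CH2:4]1`. As drawn, from left to right, this step is a 1,3-dipolar cycloaddition of a nitrile oxide to an alkene.

Look at the two molecules as drawn. In the first, the trifluoromethyl group stands on C1, C1 is triply bonded to N2, and N2 carries O7 with its negative charge. In the second, C8 bears a methyl group and a pyridine ring and is double-bonded to the methylene end, C4. Two bonds form: C1-C8 and O7-C4. C8-C4 drops to a single bond, and C1-N2 is drawn as a double bond in the product.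

I have three questions for the calculation. How high is the barrier? What is the reaction energy? And how far do those two numbers differ from one level of theory to another?

The saddle point and the minima on both sides were optimised at B3LYP-D3(BJ)/def2-SVP, and every other level here is a single point on those geometries. Here the level is B3LYP-D3(BJ)/def2-SVP in the gas phase, energies are told in electronic energy and a barrier is measured from the separated molecules, save where something else is named. On that footing the calculation has a 7.9 kcal/mol barrier above the separated molecules, in electronic energy at B3LYP-D3(BJ)/def2-SVP in the gas phase. The whole step comes to a reaction energy of -45.2 kcal/mol between the separate, relaxed molecules of the two sides, in electronic energy at B3LYP-D3(BJ)/def2-SVP in the gas phase.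

What do we get if the basis set of the optimisation stays and the functional changes? On those geometries the answer is a 17.3 kcal/mol barrier above the separated molecules, in electronic energy at B3LYP/def2-SVP//B3LYP-D3(BJ)/def2-SVP in the gas phase. For the whole step there is a reaction energy of -36.6 kcal/mol between the separate, relaxed molecules of the two sides, in electronic energy at B3LYP/def2-SVP//B3LYP-D3(BJ)/def2-SVP in the gas phase. From B3LYP-D3(BJ)/def2-SVP to B3LYP/def2-SVP//B3LYP-D3(BJ)/def2-SVP the barrier, counted from the separated molecules, rises by 9.4 kcal/mol; both barriers are in electronic energy in the gas phase.

Now the basis set changes and that functional stays. On the same geometries we get a 15.5 kcal/mol barrier above the separated molecules, in electronic energy at B3LYP/6-31G(d)//B3LYP-D3(BJ)/def2-SVP in the gas phase. The step as a whole stands at a reaction energy of -40.1 kcal/mol between the separate, relaxed molecules of the two sides, in electronic energy at B3LYP/6-31G(d)//B3LYP-D3(BJ)/def2-SVP in the gas phase. From B3LYP-D3(BJ)/def2-SVP to B3LYP/6-31G(d)//B3LYP-D3(BJ)/def2-SVP the barrier, counted from the separated molecules, rises by 7.6 kcal/mol; both barriers are in electronic energy in the gas phase.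

One change remains: the functional of the optimisation stays and the basis set is another one. On those geometries the calculation arrives at a 12.0 kcal/mol barrier above the separated molecules, in electronic energy at B3LYP-D3(BJ)/def2-TZVP//B3LYP-D3(BJ)/def2-SVP in the gas phase. For the whole step the calculation has a reaction energy of -39.6 kcal/mol between the separate, relaxed molecules of the two sides, in electronic energy at B3LYP-D3(BJ)/def2-TZVP//B3LYP-D3(BJ)/def2-SVP in the gas phase. From B3LYP-D3(BJ)/def2-SVP to B3LYP-D3(BJ)/def2-TZVP//B3LYP-D3(BJ)/def2-SVP the barrier, counted from the separated molecules, rises by 4.1 kcal/mol; both barriers are in electronic energy in the gas phase. Outside that comparison, ωB97M-V/def2-TZVP, which benchmarks usually find more accurate, gives this step a reaction energy of -52.4 kcal/mol on the same geometries. ωB97M-V/def2-TZVP also gives this step a barrier of 13.1 kcal/mol, though it may overshoot there.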